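A: Take the step as drawn: `N1(C(=O)CN(Cc2ccc(c3c2cccn3)O)Cc2ncc[c:1]c21)C[CH:2]=[CH2:3]>>[CH2:3]1[c:1]2c3N(C[CH:2]1)C(=O)CN(Cc3ncc2)Cc1c2c(nccc2)c(O)cc1`. C1 is a carbon of the pyridine ring; it carries the free valence and no hydrogen. The ring carbon next to it bears the amide nitrogen, and that nitrogen holds the allyl group through a methylene carbon. C2 is the inner alkene carbon, with one hydrogen. C3 is the terminal methylene carbon.

B: What else stands on the amide ring?

A: An amine nitrogen in the ring carries a methylene carbon, which holds a bicyclic aryl group bearing a hydroxyl.

B: Which bonds change?

A: C3-C1 forms. C3-C2 drops to a single bond, and in the product C2 carries the free valence. Nothing breaks as drawn.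

B: What do we call this step?

A: The change drawn is an attack of an aryl radical on an allyl group that closes a six-membered ring.

B: Then the questions are open. How far apart are C3 and C1 in the transition state? Has the alkene bond stretched there? What is the barrier, and where does the product lie in energy?

A: Begin with the alkene in the reactant, where the calculation gives a C3-C2 separation of 1.32 Å at the start of the path. The optimised transition state has C3-C1 of length 2.30 Å in the transition structure and a C3-C2 distance of 1.35 Å in the transition state.

B: And the product?

A: Its structure has a C3-C1 distance of 1.51 Å at the path's product end and a C3-C2 distance of 1.48 Å in the path's last minimum.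

B: Now the energies.

A: Energies and structures were computed with a neural network potential, OrbMol v2. Here, barriers count from the reactant-side minimum, as gas-phase free energy (1 atm, 298 K, Grimme's treatment of low modes). This step has a 6.3 kcal/mol barrier. The path started from a single initial conformer.

B: And the product?

A: The calculation places it at a reaction energy of -37.7 kcal/mol, from start to end of the path. The potential approximates ωB97M-V/def2-TZVPD.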